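Which bonds change, and between which labelled atoms, in the step `O=[c:5]1[o:9][n:3][c:4]([CH2:2]CCc2ccccc2)[o:7]1>>O=[C:5]=[O:9].c1ccc(CC[CH2:2][N:3]=[C:4]=[O:7])cc1`? On C4 sits the methylene carbon C2, one end of a chain of three methylene groups whose other end bears a phenyl ring. C4 has two neighbours in the ring, N3 and O7. N3 is bonded to O9, and C5, the carbonyl carbon of the ring, stands between O9 and O7 and bears an unlabelled oxygen outside the ring. The reactant `O=[c:5]1[o:9][n:3][c:4]([CH2:2]CCc2ccccc2)[o:7]1` is a ring of five atoms: its two carbons, C4 and C5, are joined on one side through O7 and on the other through the pair N3 and O9. N3 and O7 bear no substituent, and no atom of the reactant carries a formal charge. The step drawn here, read from left to right, is a loss of carbon dioxide from a dioxazolone to an isocyanate (the Lossen type). In the ring, N3-O9 breaks and C5-O7 breaks. Between ring and chain, C2-C4 breaks, three bonds in all. The new bond C2-N3 forms. C4-O7 rises to a double bond, and O9-C5 rises to a double bond. In the isocyanate `[O:7]=[C:4]=[N:3][CH2:2]CCc1ccccc1`, N3 now bears the chain through C2, and C4 bears N3 and O7 alone. In the carbon dioxide `O=[C:5]=[O:9]`, C5 bears O9 and the unlabelled oxygen, each by a double bond. The ring of the reactant is absent from both products, while the phenyl ring and the two methylene groups beyond C2 stand unchanged. Gas phase, electronic energies, barriers from the reactant at its lowest located minimum; the geometries come from B3LYP-D3(BJ)/def2-SVP. Between M06-2X/def2-TZVP and ωB97M-V/def2-TZVP this step's barrier moves by -3.9 kcal/mol: from 46.7 kcal/mol to 42.8 kcal/mol. Eight of ten of the 132 steps of its class computed alike show a move between -4.8 kcal/mol and -3.6 kcal/mol, with a median of -4.2 kcal/mol: this step lies inside that span. A next step of this class computed alike: its barrier at M06-2X/def2-TZVP plus the class's median, give or take 0.6 kcal/mol, is what to expect at ωB97M-V/def2-TZVP: it held in eight of ten or more of these steps. For this step the sum is 42.5 kcal/mol and the barrier at ωB97M-V/def2-TZVP 42.8 kcal/mol: 0.3 kcal/mol apart, within the allowance.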